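`[O:4]=[C:3]([N:5]1[C@@H:1](CN2CCCC2)[C@@H](CC[CH2:7]1)c1ccccc1)[CH2:2][N:6]1c2cc(C)c(cc2OCC1=O)C`

The carbonyl carbon C3 carries O4 and the methylene C2, and C2 leads on to the lactam nitrogen N6 of a benzo-fused ring. On the other side of the moving bond, N5 closes a piperidine ring through C7 and C1; C1 bears a pyrrolidinylmethyl arm, and its ring neighbour bears a phenyl group. The molecule is `[O:4]=[C:3]([N:5]1[C@@H:1](CN2CCCC2)[C@@H](CC[CH2:7]1)c1ccccc1)[CH2:2][N:6]1c2cc(C)c(cc2OCC1=O)C`. No bond forms or breaks: this is a turn about the carbon-nitrogen bond in a tertiary amide. The acyl half and the piperidine ring turn against each other about C3-N5. Behind both geometries and energies stands the neural network potential OrbMol v2.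

The forecaster read C3-N5 as a tertiary amide bond held by donation from the lone pair of N5 into the carbonyl, and reasoned that turning it broke that donation, leaving the ring plane roughly perpendicular to the carbonyl plane at the saddle, with N5 clearly pyramidal. An ordinary dialkyl amide served as the baseline, and the forecaster judged that the mildly withdrawing methylene C2, bonded to N6, favoured donation a little without changing much. The larger effect was placed on the nitrogen side: C1, branched and facing C2 in the starting form, crowded the planar amide and pushed its substituent axial, which raised the starting minimum, while the twisted saddle relieved that crowding and lowered the barrier. The gas phase, with nothing around the polar planar amide to support it, also pointed to a lower barrier. Contacts from the tertiary amine and the lactam carbonyl were thought small and likely to persist along the path. The forecaster settled on a figure somewhat below the baseline and pictured the axis stretching toward a nearly single bond to a pyramidal nitrogen.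

The potential stands in for ωB97M-V in def2-TZVPD. The side of O4 is held by C7 in the first minimum and by C1 in the second minimum. The zero is the first minimum, in gas-phase electronic energy. The rotation meets a barrier of 8.9 kcal/mol. The path began from one starting conformer. The guess for the barrier, 15.5 kcal/mol, turned out 6.6 kcal/mol too high. The end minus the start comes to 0.2 kcal/mol, and the two count as level. At the transition state C3-N5 measures 1.43 Å; it is 1.37 Å in the first minimum and 1.38 Å in the second minimum. For the axis at the saddle point the forecast stood at 1.45 Å, 0.02 Å too long. The torsion angle O4-C3-N5-C7 reads 52° in the transition structure, against about -20° in the first minimum and about 125° in the second minimum. At the saddle point the torsion O4-C3-N5-C1 comes to -77°; it is about -170° in the first minimum and about -15° in the second minimum. At the saddle point C7 and C1 straddle the carbonyl plane and lean toward O4. The angle sum at N5 goes from 355° in the first minimum to about 340° at the saddle and to 350° in the second minimum. C3-O4 passes from 1.22 Å in the first minimum to 1.20 Å at the saddle point and to 1.21 Å in the second minimum. In the first minimum the torsion N6-C2-C3-O4 is about 10°, at the saddle point 6°, in the second minimum about -25°. A turn about C2-C3 comes with the motion. Just one of the two paths over the top was computed.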